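`[H]/N=[C:8](/N(C)N)[C:1](=[O:2])[NH:9]O`

The bonds that change lie in a ring of three atoms, C1, C8 and N9. In the reactant `[H]/N=[C:8](/N(C)N)[C:1](=[O:2])[NH:9]O`, the carbonyl carbon C1 sits between the other two: it is bonded to the amidine carbon C8 on one side and to the hydroxylamine nitrogen N9 on the other, and it bears the oxygen O2. C8 and N9 have no bond to each other. In the products, `[O+:2]#[C-:1]` and `[H]/N=[C:8](/N(C)N)[NH:9]O`, C1 and O2 stand alone as carbon monoxide, and N9 is bonded directly to C8. Reading the two drawings side by side gives the list of changes: C1-C8 breaks, N9-C1 breaks, and N9-C8 forms. The groups next to the ring stay as drawn on both sides. C8 carries an imine nitrogen and a methylated hydrazine nitrogen, and N9 carries a hydrogen and a hydroxyl group.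

Three questions arise from the drawings. How wide is the triangle at the saddle point? Which of the two bonds that hold C1 has changed further there? And how much of the new bond is present?

On the geometry, the calculation gives lengths of 1.97 Å for N9-C8 and 2.21 Å for C1-C8 and 1.53 Å for N9-C1 at the transition state. Beside the distances stand bond orders and charges, under one convention: the bond orders are of Wiberg's kind, in the IAO basis and the charges are IAO charges, at B3LYP-D3(BJ)/def2-SVP on the data set's geometries. On the two bonds to C1, the calculation finds that the bond order of N9-C1 at the transition state, 0.93, is larger than that of C1-C8, 0.24. Expressed as shares of each bond's own change, C1-C8 has made 73% of its change in bond order at the transition state, and N9-C1 has made 26% of its change in bond order. In the calculation, C1-C8 is further along than N9-C1 at the transition state. For the new bond the calculation gives N9-C8 with a bond order of 0.40 at the transition state, and at the transition state, C1-C8 is further along than N9-C8. Across the ring, the three forming and breaking bonds have made 45% of their change in bond order on average at the transition state, and by this measure the saddle point is central.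

What holds the migrating nitrogen and its target together while C1 is released from C8? The charges bear on this question: the calculation puts 0.30 e on C8 at the transition state and -0.11 e on N9.

The remaining questions concern energy: how high is the saddle point, and how do the two sides compare? The convention for the energies is this: unless something else is named, an energy here is an electronic energy at B3LYP-D3/TZVP in the gas phase, and a barrier is counted from the reactant as the data set optimised it on its own. The saddle point and the energies, at B3LYP-D3/TZVP, come from the RGD1 data set, which assigned the saddle point to this reaction with a trained classifier and reports no path followed from it at a DFT level; ours, on the data set's geometries, are the bond orders and charges, at B3LYP-D3(BJ)/def2-SVP. For the forward direction the calculation gives a 78.2 kcal/mol barrier in electronic energy at B3LYP-D3/TZVP in the gas phase (above the reactant as the data set optimised it on its own). Comparing the two sides, it gives a reaction energy in electronic energy at B3LYP-D3/TZVP in the gas phase (between the molecules of the two sides, each as the data set optimised it on its own) that comes to 15.3 kcal/mol. For the way back, in which carbon monoxide is taken up between C8 and N9, it gives a 62.9 kcal/mol reverse barrier in electronic energy at B3LYP-D3/TZVP in the gas phase (above the separate products, each as the data set optimised it on its own).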